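Student: How high is the barrier for turning `[H]/N=C(/C)C(=C)C(=C)O` into `[H]/N=C1/CC1(C)C(=C)O`, and what does the transition state look like?

Tutor: Let us begin with somebody who had to answer from the drawings alone. The forecaster could see the two structures, the list of bonds that change, and the level and medium of the calculation. It saw no energy, no length and no bond order.

Here is the labelled step: `[H]/N=[C:3](\[C:2](C(=C)O)=[CH2:1])[CH3:5]>>[H]/N=[C:3]1/[CH2:1][C:2]1(C(=C)O)[CH3:5]`. In the reactant C3 is the imine carbon and carries the methyl carbon C5. Its neighbour C2 bears the enol group and is doubly bonded to the methylene carbon C1. In the product C1, C2 and C3 make a ring of three atoms, and the methyl group stands on C2. Between the two drawings C5-C2 forms, C3-C1 forms and C5-C3 breaks. C2-C1 drops to a single bond. The four reacting atoms form a ring of four at the transition state.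

The forecaster reasoned that a methyl shift between neighbouring carbons would be costly in a neutral closed-shell molecule. It argued that no cationic or carbenic centre would be there to receive the migrating carbon, and that this carbon would have to bridge two carbons with partial bonds to both. It expected the ring closure to add a further cost, and it expected the loss of conjugation to add to that. Help from the enol and imine groups was thought to be minor. From this the forecaster concluded that the barrier should be very high. It also thought the product side would lie well above the reactant, so the transition state should be late. On the geometry it expected C3-C1 to be far closed though not complete, and it expected C5-C3 to be clearly stretched.

Now the calculation, geometry first. The saddle point shows 1.93 Å for C5-C2 and 2.46 Å for C3-C1 and 2.13 Å for C5-C3 at the transition state. For what follows, by bond order is meant the Wiberg bond order in the IAO basis, by charge the IAO charge, at B3LYP-D3(BJ)/def2-SVP on the data set's geometries. On how far each bond has changed: C5-C3 has made 65% of its change in bond order at the transition state, and C5-C2 has made 47% of its change in bond order. For the ring-closing bond, C3-C1 has made 24% of its change in bond order. Over all of them, the three forming and breaking bonds have made 45% of their change in bond order on average.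

For the energies a convention is needed: barriers are counted from the reactant as the data set optimised it on its own; unless something else is named they are given in electronic energy, in the gas phase, at B3LYP-D3/TZVP. The energies are the RGD1 data set's own, at B3LYP-D3/TZVP; the set assigned the saddle point to this reaction with a trained classifier and reports no path followed from it at a DFT level; bond orders and charges are ours, at B3LYP-D3(BJ)/def2-SVP on the data set's geometries. The calculation gives a barrier of 99.1 kcal/mol in electronic energy at B3LYP-D3/TZVP in the gas phase (above the reactant as the data set optimised it on its own). Between the two sides it gives a 21.7 kcal/mol reaction energy in electronic energy at B3LYP-D3/TZVP in the gas phase (between the molecules of the two sides, each as the data set optimised it on its own). For the way back it gives a reverse barrier of 77.4 kcal/mol in electronic energy at B3LYP-D3/TZVP in the gas phase (above the product as the data set optimised it on its own).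

That leaves the verdicts, item by item. On the barrier: the blind forecast of 70.0 kcal/mol for the barrier in electronic energy at B3LYP-D3/TZVP in the gas phase (above the reactant as the data set optimised it on its own) came out 29.1 kcal/mol too low. On the ring-closing bond: the blind forecast of 2.05 Å for C3-C1 at the transition state came out 0.41 Å too short. On the breaking bond: the forecast of 1.95 Å for C5-C3 came out 0.18 Å too short. On the position of the saddle point: the blind forecast that the transition state would be late does not hold: the transition state is central.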